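`CS[C:1](=[S:8])[O:5][CH2:4]/[CH:6]=[CH:9]/CC#N`

Notes to self, starting from the drawing. C1 carries a methylthio group, a double bond to S8 and a single bond to O5. O5 sits on the methylene carbon C4, C4 is joined to C6, and C6 has a double bond to C9, which carries a cyanomethyl group. Here is the step: `CS[C:1](=[S:8])[O:5][CH2:4]/[CH:6]=[CH:9]/CC#N>>CS[C:1]([S:8][C@@H:9](CC#N)[CH:6]=[CH2:4])=[O:5]`

As drawn, from left to right, this step is a [3,3] rearrangement of an O-allylic thiono compound to the S-allylic thiolo compound, drawn as one step.

Reading the two sides against each other: S8-C9 forms and O5-C4 breaks. C1-O5 rises to a double bond and S8-C1 drops to a single bond. C4-C6 rises to a double bond and C6-C9 drops to a single bond. The methylthio group stays on C1, and the cyanomethyl group stays on C9.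

The saddle point and the minima on both sides were optimised at B3LYP-D3(BJ)/def2-SVP, and every other level here is a single point on those geometries. At the saddle point the reacting atoms form a ring of six atoms, in a boat shape.

Open questions for later me: how high is the barrier at the level of the geometries? What does each other level give for it? What does each give for the reaction energy? And how far does each barrier stand from the first one?

Energies are given in electronic energy at B3LYP-D3(BJ)/def2-SVP in the gas phase and a barrier is counted from the reactant at its lowest located minimum, unless something else is named. For the climb to the saddle point, the calculation gives a barrier of 24.9 kcal/mol in electronic energy above the reactant at its lowest located minimum at B3LYP-D3(BJ)/def2-SVP in the gas phase.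

Now the single points, one name after another. First comes a barrier of 29.2 kcal/mol in electronic energy above the reactant at its lowest located minimum at B3LYP/def2-SVP//B3LYP-D3(BJ)/def2-SVP in the gas phase. Next stands a barrier of 23.9 kcal/mol in electronic energy above the reactant at its lowest located minimum at B3LYP-D3(BJ)/def2-TZVP//B3LYP-D3(BJ)/def2-SVP in the gas phase. The following entry is a barrier of 28.2 kcal/mol in electronic energy above the reactant at its lowest located minimum at PBE0-D3(BJ)/def2-SVP//B3LYP-D3(BJ)/def2-SVP in the gas phase. Its partner gives a barrier of 27.6 kcal/mol in electronic energy above the reactant at its lowest located minimum at PBE0-D3(BJ)/def2-TZVP//B3LYP-D3(BJ)/def2-SVP in the gas phase. The last single point yields a barrier of 31.4 kcal/mol in electronic energy above the reactant at its lowest located minimum at ωB97X-D/def2-TZVP//B3LYP-D3(BJ)/def2-SVP in the gas phase.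

Now the far end of the path, the drawn product against the reactant. The computed starting entry is a -10.4 kcal/mol reaction energy in electronic energy between the reactant and the product, each at its lowest located minimum at B3LYP-D3(BJ)/def2-SVP in the gas phase. Then comes a -9.1 kcal/mol reaction energy in electronic energy between the reactant and the product, each at its lowest located minimum at B3LYP/def2-SVP//B3LYP-D3(BJ)/def2-SVP in the gas phase. Next stands a -12.0 kcal/mol reaction energy in electronic energy between the reactant and the product, each at its lowest located minimum at B3LYP-D3(BJ)/def2-TZVP//B3LYP-D3(BJ)/def2-SVP in the gas phase. After that I note a -10.0 kcal/mol reaction energy in electronic energy between the reactant and the product, each at its lowest located minimum at PBE0-D3(BJ)/def2-SVP//B3LYP-D3(BJ)/def2-SVP in the gas phase. Its partner gives a -11.4 kcal/mol reaction energy in electronic energy between the reactant and the product, each at its lowest located minimum at PBE0-D3(BJ)/def2-TZVP//B3LYP-D3(BJ)/def2-SVP in the gas phase. The closing entry is a -11.6 kcal/mol reaction energy in electronic energy between the reactant and the product, each at its lowest located minimum at ωB97X-D/def2-TZVP//B3LYP-D3(BJ)/def2-SVP in the gas phase.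

Last, the shifts of the barrier, in the same order of names. The dispersion term has its own entry: at B3LYP-D3(BJ)/def2-SVP, in electronic energy, the D3(BJ) dispersion term lowers the barrier, counted from the reactant at its lowest located minimum, by 4.3 kcal/mol. For the basis set step, from B3LYP-D3(BJ)/def2-SVP to B3LYP-D3(BJ)/def2-TZVP//B3LYP-D3(BJ)/def2-SVP the barrier, counted from the reactant at its lowest located minimum, moves by 1.0 kcal/mol: the two values count as about the same; both barriers are in electronic energy in the gas phase. On the next name, from B3LYP-D3(BJ)/def2-SVP to PBE0-D3(BJ)/def2-SVP//B3LYP-D3(BJ)/def2-SVP the barrier, counted from the reactant at its lowest located minimum, rises by 3.3 kcal/mol; both barriers are in electronic energy in the gas phase. For its partner, from B3LYP-D3(BJ)/def2-SVP to PBE0-D3(BJ)/def2-TZVP//B3LYP-D3(BJ)/def2-SVP the barrier, counted from the reactant at its lowest located minimum, rises by 2.7 kcal/mol; both barriers are in electronic energy in the gas phase. And for the final name, from B3LYP-D3(BJ)/def2-SVP to ωB97X-D/def2-TZVP//B3LYP-D3(BJ)/def2-SVP the barrier, counted from the reactant at its lowest located minimum, rises by 6.5 kcal/mol; both barriers are in electronic energy in the gas phase.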